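`CO[Si:2]C.CC(C)(C)[SiH3:9]`

How high is the pass that carries H9 from Si9 over to Si2? I start with the drawing: `CO[Si:2]C.CC(C)(C)[SiH3:9]>>CO[Si@H:2](C)[SiH2:9]C(C)(C)C`. The step drawn here, read from left to right, is an insertion of a silylene into the Si-H bond of a hydrosilane. Partner A is `CO[Si:2]C`, which bears Si2, and partner B is `CC(C)(C)[SiH3:9]`, which bears H9 and Si9.

Which groups sit next to the reacting atoms? I read them off. Si2 carries a methoxy group and a methyl group. Si9 carries a tert-butyl group, two further hydrogens and H9. Now the bonds. Si2-Si9 forms. Si2-H9 forms. Si9-H9 breaks. So Si2 goes from two neighbours to four. That is the whole list: two bonds form and one breaks. I fix that and move on.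

What is open? How long are these three bonds at the transition state? How far has each one come? Does charge pass between the partners?

Lengths come next. The optimised structure has lengths of 2.42 Å for Si2-Si9 and 1.77 Å for Si2-H9 and 1.69 Å for Si9-H9 at the transition state. For scale, I look at the ends of the path, with an Si9-H9 distance of 1.50 Å at the reactant end of the path, an Si2-Si9 distance of 2.35 Å at the product end of the path and an Si2-H9 distance of 1.50 Å.

Distances alone give me no percentage, so I need a second measure. The bond orders are of Wiberg's kind, in the IAO basis and the charges are IAO charges, at B3LYP-D3(BJ)/def2-SVP. At the transition state I find a bond order of 0.62 for Si2-Si9 at the transition state, a bond order of 0.49 for Si2-H9 and a bond order of 0.43 for Si9-H9. How far along is each bond? Si2-Si9 has covered 63% of the way to its product bond order. Si2-H9 has covered 50% of the way to its product bond order. Si9-H9 has covered 50% of the way to its product bond order. The three forming and breaking bonds have made 55% of their change in bond order on average. Where does that put the structure between the two ends? This is a central transition state.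

Now the charge question. Partner A has taken up 0.03 e of charge at the transition state, and partner B has given up 0.03 e of charge at the transition state. What about H9, the atom in transit? I compare it along the path: it has a charge of -0.15 e on H9 at the reactant end of the path, and then a charge of -0.10 e on H9 at the transition state.

Is there anything between the two ends of the path? The path runs in one stage. The saddle point has a single imaginary frequency of 300i cm-1.

That leaves my opening question, and I need energies for it. What follows is free energy (low modes after Grimme, 1 M) at ωB97M-V/def2-TZVP on geometries from B3LYP-D3(BJ)/def2-SVP in the gas phase, with each barrier counted from the complex of the two partners, wherever nothing else is named. The calculation gives a barrier of 10.3 kcal/mol at ωB97M-V/def2-TZVP//B3LYP-D3(BJ)/def2-SVP in the gas phase, in free energy (low modes after Grimme, 1 M), above the complex of the two partners.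

Where does the step end? The path closes with a -33.7 kcal/mol reaction energy at ωB97M-V/def2-TZVP//B3LYP-D3(BJ)/def2-SVP in the gas phase, in free energy (low modes after Grimme, 1 M), between the minima at the two ends of the path.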